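The two reactants are five-membered rings built alike: `C[c:2]1[n:8][nH:4][c:5](=O)[nH:7]1` and `O=[c:5]1[nH:4][n:8][cH:2][nH:7]1`. In each, N4 carries H4 and is bonded to the carbonyl carbon C5, and C5 is bonded on its other side to N7. N7 is bonded to C2, C2 to N8, and N8 to N4, which completes the ring. The one position that varies is C2, which bears a methyl group in the methyl member and a hydrogen in the hydrogen member. In the open-chain products, `[H]/[N:7]=[C:2](C)/[N:8]=[N:4]\[CH:5]=O` and `[H]/[N:7]=[CH:2]/[N:8]=[N:4]\[CH:5]=O`, the former H4 stands on C5 as part of a formyl group. Between reactant and product C5-H4 forms, N4-H4 breaks and C5-N7 breaks. C2 itself gains and gives up no bond; it is the direct neighbour of N7, one of the two atoms of the ring bond that breaks.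

The forecaster reasoned that a methyl group on C2 would push a little electron density toward N7 and support the developing imine. It thought that this should ease the cleavage of C5-N7 marginally, and it expected a small opposing effect from a ring that would give up its delocalisation less willingly. The forecaster argued that neither effect would touch the hydrogen transfer, which it judged to be the main cost. The forecaster concluded that the two barriers should be about equal, with only a very small gap between them.

For the energies that follow, the level is ωB97X-D3/def2-TZVP in the gas phase and the energies are given in electronic energy, unless something else is named; a barrier is counted from the reactant as the data set optimised it. The energies at ωB97X-D3/def2-TZVP are those of the data set of Grambow, Pattanaik and Green; the set checked for each saddle point that the motion of the imaginary mode fits the bonds that change and reports no path followed down from any of them; bond orders, charges and any energy named at B3LYP-D3(BJ)/def2-SVP are ours, on the data set's geometries. On the two barriers side by side, the blind forecast that the two barriers would come out about the same does not hold: the barrier in electronic energy at ωB97X-D3/def2-TZVP in the gas phase (above the reactant as the data set optimised it) for the methyl member, 83.6 kcal/mol, is lower than that for the hydrogen member, 86.0 kcal/mol. As to the size of the difference, the blind forecast of 0.6 kcal/mol for the gap between the two barriers in electronic energy at ωB97X-D3/def2-TZVP in the gas phase (above the reactant as the data set optimised it) came out 1.8 kcal/mol too small. Computed from one member to the other, the barrier in electronic energy at ωB97X-D3/def2-TZVP in the gas phase (above the reactant as the data set optimised it) of the methyl member lies 2.4 kcal/mol below that of the hydrogen member.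

The transition states come next, each with its reacting atoms in a ring of six atoms. The bond nearest the varied group is C5-N7. The saddle point with the methyl group has lengths of 1.20 Å for C5-H4 and 1.68 Å for N4-H4 and 1.50 Å for C5-N7 at the transition state of the methyl member. Its counterpart has lengths of 1.19 Å for C5-H4 and 1.72 Å for N4-H4 and 1.52 Å for C5-N7 at the transition state of the hydrogen member. For the N-H bond the optimised structures differ: N4-H4 at the transition state of the hydrogen member, 1.72 Å, is longer than that bond at the transition state of the methyl member, 1.68 Å. For everything on how far a bond has changed, by bond order is meant the Wiberg bond order in the IAO basis, at B3LYP-D3(BJ)/def2-SVP on the data set's geometries. Within the methyl member, C5-H4 is further along than C5-N7 at the transition state of the methyl member, and at the transition state of the methyl member, C5-N7 is less advanced than N4-H4. Within the hydrogen member, at the transition state of the hydrogen member, C5-H4 is further along than C5-N7, and N4-H4 is further along than C5-N7 at the transition state of the hydrogen member. Across the pair, the two members are about the same in the C5-H4 distance, the C5-N7 distance, the mean share of their change in bond order that the three forming and breaking bonds have made and the synchronicity, all at the transition state. On the product side, the reaction energy in electronic energy at ωB97X-D3/def2-TZVP in the gas phase (between the two sides as the data set optimised them) for the hydrogen member, 66.8 kcal/mol, and that for the methyl member, 65.9 kcal/mol, are about the same.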